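The trifluoromethyl member: `O=[C:2]1[O:6][CH2:3][C@H:1]1C(F)(F)F>>O=[C:2]=[O:6].FC(F)(F)[CH:1]=[CH2:3]`. The oxazol-2-yl member: `O=[C:2]1[O:6][CH2:3][C@@H:1]1c1ncco1>>O=[C:2]=[O:6].c1coc([CH:1]=[CH2:3])n1`. Read from left to right, both reactions drawn here are of one class: each is a loss of carbon dioxide from a beta-lactone ([2+2] cycloreversion to an alkene).

The group on C1 is the one thing that changes between the two structures. In the trifluoromethyl member that group is a carbon bearing three fluorines. In the oxazol-2-yl member it is a five-membered ring of one oxygen, one nitrogen and three carbons, joined to C1 through the ring carbon that lies between the oxygen and the nitrogen. Both reactants are built on the same four-membered ring: C1, the carbonyl carbon C2, the ring oxygen O6 and the methylene carbon C3. C2 also carries its exocyclic oxygen, and C1 carries one hydrogen beside the group. Two bonds break, C1-C2 and C3-O6, and no bond forms between atoms that were unconnected. C1-C3 rises to a double bond, and O6-C2 rises to a double bond. The group sits directly on C1, an atom that loses a ring bond, and it is still attached there in the product. C2 departs with both its oxygens as carbon dioxide, in each member. The other product is an alkene, with C3 as its methylene end and the group on C1.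

All barriers here come from one level, B3LYP-D3(BJ)/def2-SVP, in the gas phase; no lower barrier is named where the two lie within 1.0 kcal/mol; either member's barrier starts from the reactant at its lowest located minimum; one set of geometries, from B3LYP-D3(BJ)/def2-SVP, serves both kinds of energy, and the harmonic frequencies come from there too; a zero-point-corrected energy holds the electronic energy and the zero-point energy of the harmonic vibrations. The trifluoromethyl member comes to a barrier of 39.9 kcal/mol in electronic energy, the oxazol-2-yl member to one of 36.9 kcal/mol: the oxazol-2-yl member has the lower barrier, by 3.0 kcal/mol. In the zero-point-corrected energy the calculation gives 37.0 kcal/mol for the trifluoromethyl member and 34.1 kcal/mol for the oxazol-2-yl member: the oxazol-2-yl member has the lower barrier, by 2.9 kcal/mol. The change from electronic energy to the zero-point-corrected energy moves the trifluoromethyl member's barrier by -2.9 kcal/mol and the oxazol-2-yl member's by -2.8 kcal/mol; the gap between the two, counted as the oxazol-2-yl member's barrier less the trifluoromethyl member's, changes from -3.0 kcal/mol to -2.9 kcal/mol, by 0.1 kcal/mol. Taking the counted pairs of the class together, 196 pairs of 106 reactions, barriers move by 2.5 kcal/mol in the median, gaps by 0.2 kcal/mol, each taken without its sign; in eight of ten pairs the gap moves by 0.3 kcal/mol at most; 151 of the pairs have a gap that is called in electronic energy: in the zero-point-corrected energy the order is kept in 145 of these, turned round in none and too close to call in 6; this pair is one of those counted. When a further pair of the class is taken up, carry the gap over from electronic energy to the zero-point-corrected energy unchanged and allow 0.3 kcal/mol, which covers eight cases of ten; against a gap's 0.2 kcal/mol, a barrier's own median move is 2.5 kcal/mol: twice as much or more; how true the harmonic treatment is lies outside these numbers. The gap of this pair moves by 0.1 kcal/mol, which lies within the 0.3 kcal/mol that covers eight cases of ten; the order of the two holds, with the oxazol-2-yl member the lower in electronic energy as in the zero-point-corrected energy.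

How often such an estimate holds was counted on some computed cases of the class; for further cases it may hold less often.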